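The ethyl member: `CC[C:6]#[N+:3][N-:4]C.FC[C:7]#[CH:8]>>CC[c:6]1[n:3][n:4](C)[cH:8][c:7]1CF`

The tert-butyl member: `CC(C)(C)[C:6]#[N+:3][N-:4]C.FC[C:7]#[CH:8]>>CC(C)(C)[c:6]1[n:3][n:4](C)[cH:8][c:7]1CF`

Taken from left to right as drawn, each of the two reactions is a 1,3-dipolar cycloaddition of a nitrile imine to an alkyne.

One change separates the two: the group on C6, ethyl in the ethyl member, tert-butyl in the tert-butyl member. Left-hand side, both members: two separate molecules. One is the nitrile imine, a chain C6, N3, N4 with a triple bond C6-N3, a formal plus on N3, a formal minus on N4 and a methyl group on N4. The other is the alkyne, with a triple bond C7-C8, a hydrogen on C8 and a fluoromethyl group on C7. Right-hand side, both members: one molecule, a pyrazole whose five-membered ring runs C6, N3, N4, C8, C7. New on the right: C6-C7 forms and N4-C8 forms, two bonds that close the ring. Gone from the left: the two triple bonds, with C6-N3 and C7-C8 now ring bonds, and the formal charges on N3 and N4. The changed group sits directly on C6 on both sides, an atom whose bonds change. On the left, C6 is the carbon of the triple bond C6-N3; on the right, it is a ring carbon carrying the new C6-C7 bond. The atom bonded to C6 is a methylene carbon in ethyl, a carbon bearing three methyl groups in tert-butyl.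

The level B3LYP-D3(BJ)/def2-SVP and the gas phase are common to the four reaction energies; two reaction energies within 1.0 kcal/mol of each other are too close to call; otherwise the more negative one is named as the lower; neither kind of energy has structures of its own: structures and harmonic frequencies are those of B3LYP-D3(BJ)/def2-SVP; both reaction energies are defined alike: the difference between the separate, relaxed molecules of the two sides, with the left-hand side subtracted; in the free energies the temperature is 298.15 K and each molecule is an ideal gas at 1 atm; a product that is one molecule has less free motion than the two reactants had, and only the free energy counts that loss of entropy.

The ethyl member's reaction energy in electronic energy amounts to -115.4 kcal/mol, the tert-butyl member's to -114.7 kcal/mol: a difference of 0.7 kcal/mol, too close to call.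

The ethyl member has a reaction energy of -95.1 kcal/mol in free energy, the tert-butyl member one of -93.6 kcal/mol: the ethyl member is lower in reaction energy by 1.5 kcal/mol.

On paper, the tert-butyl member's reaction forwards and the ethyl member's backwards add up to an exchange, whose energy is the tert-butyl member's reaction energy less the ethyl member's.

The step from electronic energy to free energy changes the reaction energy of the ethyl member by +20.3 kcal/mol and that of the tert-butyl member by +21.1 kcal/mol; that takes the difference from +0.7 kcal/mol to +1.5 kcal/mol: a change of 0.8 kcal/mol.

In this class, where 190 pairs of 199 reactions are counted, the median shift of a reaction energy is 19.4 kcal/mol in size, the median change of a difference 0.5 kcal/mol; eight in ten differences change by 1.0 kcal/mol or less; for the 136 pairs that can be ranked in electronic energy, the ranking in free energy is the same in 130, reversed in 1 and too close to call in 5; this pair was itself counted for the class.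

If a pair is a new one of this class, the difference in electronic energy is kept as the estimate in free energy, with 1.0 kcal/mol either way covering eight cases out of ten; the ranking is kept in 130 of 136 ranked pairs; single reaction energies are shifted at least twice as much, 19.4 kcal/mol against 0.5 kcal/mol in the median; the 1.0 kcal/mol reflects how the differences scatter, not how accurate the harmonic treatment is.

In this pair the difference changes by 0.8 kcal/mol, within the rule's 1.0 kcal/mol; the call is too close in electronic energy; in free energy the lower reaction energy belongs to the ethyl member.

How often such an estimate holds was counted on some computed cases of the class; for further cases it may hold less often.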